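Student: how high is the barrier for this ring closure, and what does its transition state look like, if I have only the drawings to go on?

Let us begin with what a forecaster had in hand when the same question was put to it. It saw the two drawn molecules, the ring they give, the bonds that change, and the level and medium of the calculation to come. It saw no energy, no distance and no bond order. To fix the names, partner A is `[CH2:5]=[N+:2]([O-:6])c1ccccc1`, which bears N2, C5 and O6, and partner B is `[CH2:4]=[C:3](C#N)C#N`, which bears C3 and C4. The drawn reaction is `c1ccc([N+:2](=[CH2:5])[O-:6])cc1.N#C[C:3](C#N)=[CH2:4]>>N#C[C:3]1(C#N)[O:6][N:2](c2ccccc2)[CH2:5][CH2:4]1`. In it C5-C4 forms and O6-C3 forms, and the product `N#C[C:3]1(C#N)[CH2:4][CH2:5][N:2](c2ccccc2)[O:6]1` holds a ring of five atoms made of oxygen, nitrogen and three carbons. Both cyano groups stand on C3, while C4 is a plain methylene end. The phenyl group stands on N2.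

From these drawings the forecaster reasoned that the two cyano groups would pull electron density out of the alkene and leave its unsubstituted end the most electrophilic site. It thought that the carbon end of the other molecule would stay nucleophilic enough to attack there. The carbon-carbon contact should then have the usual length of a forming bond of its kind at the saddle point. The forecaster argued that negative charge building up on the substituted carbon could be taken up by the cyano groups, so that the oxygen would need only to begin its approach. The carbon-oxygen contact was expected to be long. The forecaster judged that so electron-poor an alkene should give a low barrier for a cycloaddition. With one bond advanced and the other not, the forecaster concluded that the transition state would be central on the average of both.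

Now to the optimised saddle point, where the reacting atoms form a ring of five atoms. Its carbon-carbon contact appears as a C5-C4 distance of 2.08 Å at the transition state. The forecast of 2.05 Å for C5-C4 came out 0.03 Å too short, which counts as a hit. Across the ring the structure has an O6-C3 distance of 2.47 Å. For this second contact, the forecast of 2.70 Å for O6-C3 came out 0.23 Å too long.

How far have the two bonds come at that point? A word on the measure is needed here: charges are IAO charges and bond orders are Wiberg bond orders in the IAO basis, at B3LYP-D3(BJ)/def2-SVP. By this measure C5-C4 has made 41% of its change in bond order at the transition state, and O6-C3 has made 15% of its change in bond order. The motion along the imaginary mode can be divided between the two contacts as well: C5-C4 makes up 92% of the stretching of the two forming bonds in the imaginary mode. As for the course of the whole path, the path runs in two stages through a single transition state, with no minimum between them. Charge moves between the molecules too, and partner A has given up 0.18 e of charge at the transition state. Averaging over both contacts, the two forming bonds have made 28% of their change in bond order on average at the transition state. On the position of the saddle point, the blind forecast that the transition state would be central does not hold: the saddle point is early.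

That leaves your question about the height. The convention comes before any value: what follows is electronic energy at ωB97M-V/def2-TZVP on geometries from B3LYP-D3(BJ)/def2-SVP in the gas phase wherever nothing else is named, with each barrier counted from the complex of the two partners. At the far end of the path the ring closure shows a reaction energy of -25.6 kcal/mol in electronic energy between the minima at the two ends of the path at ωB97M-V/def2-TZVP//B3LYP-D3(BJ)/def2-SVP in the gas phase. The choice of functional matters for the climb, and one of the alternatives yields a 4.1 kcal/mol barrier in electronic energy above the complex of the two partners at B3LYP-D3(BJ)/def2-SVP in the gas phase. The value to set against the drawings is an 8.4 kcal/mol barrier in electronic energy above the complex of the two partners at ωB97M-V/def2-TZVP//B3LYP-D3(BJ)/def2-SVP in the gas phase. The blind forecast of 9.0 kcal/mol for the barrier in electronic energy above the complex of the two partners at ωB97M-V/def2-TZVP//B3LYP-D3(BJ)/def2-SVP in the gas phase came out 0.6 kcal/mol too high, which counts as a hit.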